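`C/[CH:2]=[CH:6]/[CH:3]=[CH:8]/Cl.c1cc(C[CH:9]=[O:5])co1`

Six atoms make up the ring in which the bonds change at the transition state: C2, C6, C3, C8, C9 and O5, taken in that order around the ring, in the step `C/[CH:2]=[CH:6]/[CH:3]=[CH:8]/Cl.c1cc(C[CH:9]=[O:5])co1>>C[C@@H:2]1[CH:6]=[CH:3][C@H:8](Cl)[C@H:9](Cc2ccoc2)[O:5]1`. The step drawn here, read from left to right, is a hetero-Diels-Alder reaction of a diene with a heterodienophile. What can be read from the drawing? C8, the carbon bearing chlorine, forms a new bond to C9, the aldehyde carbon, and C2, the carbon bearing the methyl group, forms a new bond to O5. Two bonds form, C8-C9 and C2-O5. C9-O5 drops to a single bond, C3-C6 rises to a double bond, and C8-C3 and C6-C2 drop to single bonds. The transition state in the calculation is endo.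

What has to be known before anyone quotes a barrier for this step? Which kind of energy is meant, and from which zero is it counted? How high does the saddle point stand on each choice, and where does the step end?

The setting, unless another is named: electronic energy, ωB97M-V/def2-TZVP//B3LYP-D3(BJ)/def2-SVP, the gas phase, with a barrier measured from the separated molecules. The transition state carries a barrier that comes to 20.9 kcal/mol above the separated molecules, in electronic energy at ωB97M-V/def2-TZVP//B3LYP-D3(BJ)/def2-SVP in the gas phase. What does the bare electronic energy leave out? With the zero-point term comes a barrier that comes to 23.1 kcal/mol above the separated molecules, in electronic energy with zero-point energy at ωB97M-V/def2-TZVP//B3LYP-D3(BJ)/def2-SVP in the gas phase. The next quantity is the heat taken up at constant pressure in reaching the transition state. Enthalpy brings a barrier that comes to 22.1 kcal/mol above the separated molecules, in enthalpy at ωB97M-V/def2-TZVP//B3LYP-D3(BJ)/def2-SVP in the gas phase. And free energy? The harmonic treatment brings a barrier that comes to 37.1 kcal/mol above the separated molecules, in free energy (harmonic, 1 atm) at ωB97M-V/def2-TZVP//B3LYP-D3(BJ)/def2-SVP in the gas phase. The low modes are a further choice, and Grimme's treatment brings a barrier that comes to 37.8 kcal/mol above the separated molecules, in free energy (low modes after Grimme, 1 atm) at ωB97M-V/def2-TZVP//B3LYP-D3(BJ)/def2-SVP in the gas phase. What of the standard state? The molar standard state brings a barrier that comes to 35.2 kcal/mol above the separated molecules, in free energy (harmonic, 1 M) at ωB97M-V/def2-TZVP//B3LYP-D3(BJ)/def2-SVP in the gas phase. Both choices at once bring a barrier that comes to 35.9 kcal/mol above the separated molecules, in free energy (low modes after Grimme, 1 M) at ωB97M-V/def2-TZVP//B3LYP-D3(BJ)/def2-SVP in the gas phase.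

All of these count from the separated molecules. The two partners also form a complex, a second possible zero. How high is the saddle point above it? The calculation has a barrier that comes to 26.0 kcal/mol above the complex of the two partners, in electronic energy at ωB97M-V/def2-TZVP//B3LYP-D3(BJ)/def2-SVP in the gas phase. The free-energy counterpart is a barrier that comes to 30.0 kcal/mol above the complex of the two partners, in free energy (harmonic, 1 atm) at ωB97M-V/def2-TZVP//B3LYP-D3(BJ)/def2-SVP in the gas phase. How far apart do the two zeros lie? Counted from the complex of the two partners the barrier in electronic energy at B3LYP-D3(BJ)/def2-SVP in the gas phase is 7.1 kcal/mol higher than counted from the separated molecules. One caution: in a basis of this size each partner borrows the other's basis functions once the two are close, which lowers the complex and the transition state by a few kcal/mol against the separated molecules (basis-set superposition).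

Where does the step lead? The step ends with a reaction energy that comes to -17.4 kcal/mol between the minima at the two ends of the path, in electronic energy at ωB97M-V/def2-TZVP//B3LYP-D3(BJ)/def2-SVP in the gas phase. The path also carries a reaction energy that comes to -14.5 kcal/mol between the minima at the two ends of the path, in electronic energy at B3LYP-D3(BJ)/def2-SVP in the gas phase.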